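On seeing the structures, the forecaster thought of a ring contraction. The reactant `C=[C:4]1O[CH:5]=[CH:8][N:7]=[C:9]1C` is a six-membered ring that holds one oxygen and one nitrogen, with a methylene group outside the ring on C4 and a methyl group on C9. The product `C=[C:4]1O[CH:5]1[CH:8]=[N+:7]=[C-:9]C` keeps C4, the oxygen and C5 in a three-membered ring, and C8, N7 and C9 hang from C5 as an open chain with a formal positive charge on N7 and a formal negative charge on C9. C4-C5 forms across the oxygen. C4-C9 breaks.

What would somebody expect who has only these drawings? The forecaster reasoned that nothing in the reactant would make the step easy. It reasoned that the reactant was an ordinary conjugated heterocycle, while the product should pay for a small ring and for separated charges. Help from the methyl group and from the oxygen lone pairs was thought to be slight. The step was therefore expected to run strongly against the energy, and the barrier was expected to be large. The forecaster concluded that the saddle point would lie late and would look like the product. For C4-C5 the forecaster argued that the small ring should be close to shut before electrons could move out toward C9 and N7, so that this contact should already be fairly short. For C4-C9 it reasoned that the bond should be well stretched yet still partly in place, because the leaving chain would still need the closing ring.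

What has to be known to begin with? The geometry of the saddle point, whose reacting atoms form a ring of five atoms. For the new contact the optimised structure has C4-C5 at 1.54 Å at the transition state. The forecast of 1.90 Å for C4-C5 came out 0.36 Å too long. How far apart are the two carbons that part? The same structure places C4-C9 at 2.11 Å, against C4-C9 at 1.48 Å at the reactant end of the path. On that separation, the blind forecast of 2.10 Å for C4-C9 at the transition state came out 0.01 Å too short, which counts as a hit.

Lengths alone do not tell how far the electrons have moved, and a convention is needed for that: charges are IAO charges and bond orders are Wiberg bond orders in the IAO basis, at B3LYP-D3(BJ)/def2-SVP. By that count, C4-C5 has covered 83% of the way to its product bond order at the transition state, and C4-C9 has covered 66% of the way to its product bond order. Across both, the two forming and breaking bonds have made 75% of their change in bond order on average. As to where the saddle point sits on the path, the blind forecast that the transition state would be late holds: the saddle point is late.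

How high is the climb, and how much does the answer depend on the method? A convention comes in here too: the level is ωB97M-V/def2-TZVP//B3LYP-D3(BJ)/def2-SVP in the gas phase and the energies are given in electronic energy, unless something else is named; a barrier is counted from the minimum at the reactant end of the path. On the geometry's own method the climb comes out as an 89.3 kcal/mol barrier in electronic energy above the minimum at the reactant end of the path at B3LYP-D3(BJ)/def2-SVP in the gas phase. A second functional returns a 90.9 kcal/mol barrier in electronic energy above the minimum at the reactant end of the path at M06-2X/def2-TZVP//B3LYP-D3(BJ)/def2-SVP in the gas phase. What does the product end cost? The calculation finds a reaction energy in electronic energy between the minima at the two ends of the path at ωB97M-V/def2-TZVP//B3LYP-D3(BJ)/def2-SVP in the gas phase that comes to 67.3 kcal/mol. Then the saddle point itself stands as a 91.2 kcal/mol barrier in electronic energy above the minimum at the reactant end of the path at ωB97M-V/def2-TZVP//B3LYP-D3(BJ)/def2-SVP in the gas phase. The blind forecast of 46.0 kcal/mol for the barrier in electronic energy above the minimum at the reactant end of the path at ωB97M-V/def2-TZVP//B3LYP-D3(BJ)/def2-SVP in the gas phase came out 45.2 kcal/mol too low.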